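`C[n:4]1[n:5][c:3](-c2cccc(F)c2)[o:7][c:6]1=O`

Which bonds have to be made and broken among C3, O7, N4, C6 and N5 in `C[n:4]1[n:5][c:3](-c2cccc(F)c2)[o:7][c:6]1=O>>C[N-:4][N+:5]#[C:3]c1cccc(F)c1.O=[C:6]=[O:7]`?

The step drawn here, read from left to right, is a loss of carbon dioxide from a 1,3,4-oxadiazol-2(3H)-one to a nitrile imine.

What does the starting molecule hold? One five-membered ring runs through N4, N5, C3, O7 and C6 and closes back on N4. N4 carries a methyl group and is bonded to N5 and C6. C6 carries a carbonyl oxygen outside the ring and is bonded to O7. C3 stands between N5 and O7, is joined to N5 by a double bond, and bears a phenyl ring with fluorine at a meta position.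

Which bonds break? Two do: C3-O7 and N4-C6, both drawn as single bonds of the ring. Cutting these two divides the ring into a chain of three atoms, N4, N5 and C3, and a pair of atoms, C6 and O7.

Which bonds are made? No bond forms between atoms that were apart in the ring. C6-O7 rises to a double bond. C3-N5 rises to a triple bond. The bond between N4 and N5 is drawn single on both sides of the arrow.

What is new on the right of the arrow? One molecule has become two. Carbon dioxide is the pair C6 and O7 with the carbonyl oxygen, and C6 now bears two double bonds. The open chain has a triple bond at C3, which keeps its fluorinated phenyl ring. N5 now bears a formal positive charge, and N4, with its methyl group, a formal negative charge. No hydrogen changes its place.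

Both barriers count from the reactant at its lowest located minimum, at B3LYP-D3(BJ)/def2-SVP in the gas phase, with geometries and harmonic frequencies of that level; in this class one molecule passes through the saddle point. Vibrations keep half a quantum each even at absolute zero: the zero-point energy; its change on the way to the saddle point goes into the barrier. This reaction's barrier: 55.3 kcal/mol in electronic energy, 52.1 kcal/mol with zero-point energy; the correction is -3.2 kcal/mol. Over 83 counted reactions of the class: a median of -3.3 kcal/mol, -3.6 kcal/mol to -3.0 kcal/mol for four in five. A margin of 0.3 kcal/mol around the electronic barrier less 3.3 kcal/mol took in at least four in five of these reactions: keep it for a further reaction. 55.3 kcal/mol less 3.3 kcal/mol leaves 52.0 kcal/mol; computed: 52.1 kcal/mol; the gap, 0.1 kcal/mol, lies inside the margin.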